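`C[Si](C)(C)C[C:2]1=[C:8](C(F)(F)F)[CH2:5][N:6]=[N:1][CH2:4]1>>C[Si](C)(C)C[C:2]([C:8](C(F)(F)F)=[CH2:5])=[CH2:4].[N:6]#[N:1]`

`CC(C)[C:2]1=[C:8](C(F)(F)F)[CH2:5][N:6]=[N:1][CH2:4]1>>CC(C)[C:2]([C:8](C(F)(F)F)=[CH2:5])=[CH2:4].[N:6]#[N:1]`

Taken from left to right as drawn, the one reaction is a retro-Diels-Alder loss of dinitrogen from a 3,6-dihydropyridazine to a diene and so is the other.

Both the (trimethylsilyl)methyl member and the isopropyl member start from a six-membered ring with two neighbouring nitrogen atoms in it. Going round the ring: C2 carries a double bond to C8, C8 is bonded to the methylene carbon C5, C5 to N6, N6 by a double bond to N1, N1 to the methylene carbon C4, and C4 back to C2. C8 bears a trifluoromethyl group in both. That ring compound is the whole left-hand side of each reaction. The right-hand side has two molecules: dinitrogen, made of N1 and N6, and an open-chain diene with C4, C2, C8 and C5 in a row.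

The changes are the same in both members. Two bonds break, C5-N6 and C4-N1, and the ring is gone. C5-C8 rises to a double bond, and so does C2-C4. N1-N6 rises to a triple bond. C8-C2 drops to a single bond.

The one group that is changed stands on C2. In the (trimethylsilyl)methyl member it is a methylene carrying a silicon atom with three methyl groups; in the isopropyl member it is a carbon with one hydrogen and two methyl groups. On the left-hand side the group sits on the ring carbon C2, and on the right-hand side on that same carbon, now an inner carbon of the diene. That places it directly on an atom whose bonds change, and next to C4 and C8.

The four reaction energies are electronic energies, computed at B3LYP-D3(BJ)/def2-SVP; structures are not part of the comparison: reactants and products are the gas-phase ones in both media; right-hand side less left-hand side, taken between the separate, relaxed molecules of the two sides: that is either member's reaction energy; lower means more negative or less positive, and a lower member is named only where the two differ by more than 1.0 kcal/mol.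

In the gas phase, -25.6 kcal/mol is computed as the reaction energy of the (trimethylsilyl)methyl member, -27.9 kcal/mol as that of the isopropyl member: the isopropyl member is lower in reaction energy by 2.3 kcal/mol.

Taken in a conductor-like polarizable continuum model of toluene, the reaction energy is -23.7 kcal/mol in the (trimethylsilyl)methyl member's case and -25.7 kcal/mol in the isopropyl member's; the two differ by 2.0 kcal/mol, with the isopropyl member the lower.

On paper, the isopropyl member's reaction forwards and the (trimethylsilyl)methyl member's backwards add up to an exchange, whose energy is the isopropyl member's reaction energy less the (trimethylsilyl)methyl member's.

The step from the gas phase to the conductor-like model of toluene changes the reaction energy of the (trimethylsilyl)methyl member by +1.9 kcal/mol and that of the isopropyl member by +2.2 kcal/mol; that takes the difference from -2.3 kcal/mol to -2.0 kcal/mol: a change of 0.3 kcal/mol.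

For this class the count runs over 315 pairs, which draw on 253 reactions: the median shift of a reaction energy is 1.7 kcal/mol in size, the median change of a difference 0.2 kcal/mol; eight in ten differences change by 0.4 kcal/mol or less; of 240 pairs with a lower member in the gas phase, that member is still the lower in the conductor-like model of toluene in 233, the other one in none, and the call is too close in 7; this pair is part of that count.

Looking ahead to the next pair of this class, carry the difference in the gas phase over unchanged; eight times out of ten the difference in the conductor-like model of toluene lies within 0.4 kcal/mol of that; the lower member stays the lower in 233 of 240 pairs that can be ranked; one reaction energy alone shifts by 1.7 kcal/mol in the median, at least double the 0.2 kcal/mol of a difference; whether the continuum model is right in itself, these counts do not say.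

This pair: a change of 0.3 kcal/mol in the difference, within the 0.4 kcal/mol that covers eight pairs in ten; in the gas phase as in the conductor-like model of toluene, the lower reaction energy belongs to the isopropyl member.

How often such an estimate holds was counted on some computed cases of the class; for further cases it may hold less often.

On the same geometries the more reliable ωB97M-V/def2-TZVP gives gas-phase reaction energies of -31.6 kcal/mol for the (trimethylsilyl)methyl member and -34.4 kcal/mol for the isopropyl member.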